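`[H]/N=[CH:8]\[C:6](N)=N\[H].C[NH:9]C`

The bonds to be made, H9-C8 and N9-C6, and the bonds to be broken, N9-H9 and C6-C8, all stand in this reaction: `[H]/N=[CH:8]\[C:6](N)=N\[H].C[NH:9]C>>[H]/N=[C:6](\N)[N:9](C)C.N=[CH2:8]`. What changes in this step is this: a carbon-hydrogen bond forms, a carbon-nitrogen bond forms, a carbon-carbon bond breaks and a hydrogen-nitrogen bond breaks; the class of this step holds steps that start from two molecules, taken from a public data set and computed anew, that share one pattern of such changes with it. Membership goes by the changing bonds and by which of them share an atom, not by what else the molecules bear; the largest member has 10 non-hydrogen atoms.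

One partner, `C[NH:9]C`, is dimethylamine: N9 bears two methyl groups and the hydrogen H9. The other partner, `[H]/N=[CH:8]\[C:6](N)=N\[H]`, is an open chain with two carbons, C6 and C8, joined by the single bond C6-C8. C8 bears one hydrogen and a double bond to a nitrogen that carries a hydrogen of its own, an imine end. C6 bears an amino group and a double bond to another imine nitrogen, which puts two nitrogens on C6. N9-H9 breaks and H9-C8 forms, which hands H9 from nitrogen to carbon. C6-C8 breaks and N9-C6 forms, which puts N9 on C6 in the place of C8. At the saddle point H9, C8, C6 and N9 form a ring of four atoms. The new N9-C6 bond makes `[H]/N=[C:6](\N)[N:9](C)C`, with three nitrogens on C6 and with N9 bearing C6 and its two methyl groups. The new H9-C8 bond makes `[CH2:8]=N`, where C8 bears the former H9 beside its original hydrogen.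

The two barriers are taken from the separated molecules; one level serves throughout, B3LYP-D3(BJ)/def2-SVP in the gas phase, for geometries and harmonic frequencies too; in this class two molecules meet at the saddle point. Zero-point energy is what a molecule's vibrations keep at absolute zero; a barrier takes in its change from starting point to saddle point. With zero-point energy the barrier of this step reads 65.3 kcal/mol, in electronic energy 65.9 kcal/mol: they differ by the correction, -0.6 kcal/mol. Over 88 counted steps of the class: a median correction of -1.9 kcal/mol, -2.9 kcal/mol to -0.5 kcal/mol for four in five; this step's correction lies inside that range. A margin of 1.4 kcal/mol around the electronic barrier less 1.9 kcal/mol took in at least four in five of these steps: keep it for a further step. Here: 65.9 kcal/mol less 1.9 kcal/mol leaves 64.0 kcal/mol, against 65.3 kcal/mol computed: 1.3 kcal/mol apart, inside the margin.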